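`Br[C:4]#[N+:1][O-:3].O=C1C=CC(=O)[CH:9]=[C:2]1F>>O=C1C=CC(=O)[C@@H:9]2[O:3][N:1]=[C:4](Br)[C@:2]12F`

`Br[C:4]#[N+:1][O-:3].O=C1C=CC(=O)[CH:9]=[C:2]1Cl>>O=C1C=CC(=O)[C@H:9]2[O:3][N:1]=[C:4](Br)[C@@:2]12Cl`

As drawn, from left to right, either reaction is a 1,3-dipolar cycloaddition of a nitrile oxide to an alkene.

The single change between the two structures is the halogen on C2: fluorine in the fluoro member, chlorine in the chloro member. The molecule bearing it is a quinone, a six-membered carbon ring with two carbonyl groups and two carbon-carbon double bonds, one of which is C2-C9; C9 carries hydrogen. The partner in both reactions is bromonitrile oxide: C4 carries bromine and is triple-bonded to N1, and N1, with a formal positive charge, is bonded to O3, with a formal negative charge. In both reactions two new bonds form, C4-C2 and O3-C9, and no bond breaks as drawn. C2-C9 drops to a single bond, and C4-N1 drops to a double bond. The halogen sits directly on a reacting atom: C2, which gains the bond to C4. Each product holds a new ring of five atoms, C2, C4, N1, O3 and C9, fused to the six-membered ring along C2-C9. Bromine remains on C4, and both carbonyl groups and the other carbon-carbon double bond of the quinone are drawn as in the reactant.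

No structure is optimised anew for either level: the geometries are those of B3LYP-D3(BJ)/def2-SVP; every barrier below is an electronic energy in the gas phase; no lower barrier is named where the two lie within 1.0 kcal/mol; both members' barriers are counted from the separated molecules.

At B3LYP-D3(BJ)/def2-SVP the barrier is 6.4 kcal/mol for the fluoro member and 5.2 kcal/mol for the chloro member; the gap is 1.2 kcal/mol, and the lower barrier is the chloro member's.

The barriers at ωB97M-V/def2-TZVP are 11.2 kcal/mol for the fluoro member and 10.0 kcal/mol for the chloro member; the chloro member's is the lower by 1.2 kcal/mol.

From B3LYP-D3(BJ)/def2-SVP to ωB97M-V/def2-TZVP the fluoro member's barrier moves by +4.8 kcal/mol and the chloro member's by +4.8 kcal/mol: taken as the chloro member's barrier less the fluoro member's, the gap is -1.2 kcal/mol before the change and after, the same to the tenth.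

For the 781 pairs counted in this class, which 884 reactions make up, a barrier's move has a median size of 4.8 kcal/mol, a gap's move one of 0.3 kcal/mol, and eight of ten gaps move by no more than 0.6 kcal/mol; counted over the 445 pairs whose gap is called at B3LYP-D3(BJ)/def2-SVP: the same order at ωB97M-V/def2-TZVP in 409, the other order in none, too close to call in 36; this pair is among those counted.

When a further pair of the class is taken up, carry the gap over from B3LYP-D3(BJ)/def2-SVP to ωB97M-V/def2-TZVP unchanged and allow 0.6 kcal/mol, which covers eight cases of ten; against a gap's 0.3 kcal/mol, a barrier's own median move is 4.8 kcal/mol: twice as much or more; what is counted is what the change of level does to a pair's gap, not the error of either level.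

For this pair the gap's move is 0.0 kcal/mol: within the 0.6 kcal/mol that covers eight cases of ten; and the order stands: the lower barrier is the chloro member's at B3LYP-D3(BJ)/def2-SVP and at ωB97M-V/def2-TZVP.

How often such an estimate holds was counted on some computed cases of the class; for further cases it may hold less often.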